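`CC[C:9]#[C:4]CC.Cl[B:2](Cl)[Cl:8]`

C9-B2 and C4-Cl8 have to be made and B2-Cl8 has to be broken in `CC[C:9]#[C:4]CC.Cl[B:2](Cl)[Cl:8]>>CC/[C:9](=[C:4](\CC)[Cl:8])[B:2](Cl)Cl`. As drawn, from left to right, this step is a haloboration of an alkyne, boron and the halogen adding to one side over four centres.

Which molecules meet? One is an alkyne of six carbons, with the triple bond C9-C4 in the middle of the chain. Each of C9 and C4 bears one ethyl group and no hydrogen. The other is boron trichloride, in which B2 is bonded to three chlorine atoms, and Cl8 is one of them.

Which end of the alkyne takes boron? The alkyne reads the same from either end, so one product results whichever carbon takes it. As labelled, that carbon is C9.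

What is new in the product? C9-C4 is drawn there as a double bond. C9 now bears its ethyl group and B2, a boron with two chlorine atoms left on it. C4 bears its ethyl group and Cl8. B2 and Cl8 stand on the same side of the double bond as drawn, and the two ethyl groups on the other.

Electronic energies in the gas phase, barriers from the separated molecules; both levels on geometries from B3LYP-D3(BJ)/def2-SVP. -3.4 kcal/mol: by so much this step's barrier moves from M06-2X/def2-TZVP, 12.2 kcal/mol, to ωB97M-V/def2-TZVP, 8.8 kcal/mol. Its class, 53 steps computed alike, has a median of -2.4 kcal/mol for that change, with eight of ten from -3.1 kcal/mol to -1.9 kcal/mol: this step lies under the lower end of that span. Take the barrier at M06-2X/def2-TZVP of a next step computed alike and add the median of its class; the barrier at ωB97M-V/def2-TZVP should lie within 0.7 kcal/mol of that: of the steps counted, eight of ten or more bear that out. If nothing is added, this step's barrier at M06-2X/def2-TZVP is 3.4 kcal/mol off the one at ωB97M-V/def2-TZVP; with the median added the sum reads 9.8 kcal/mol and misses by 1.0 kcal/mol: outside the allowance. This step is itself among the 53 steps counted.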